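`C[N:8]([NH:2]N)[CH2:1][CH:5]=O`

A ring of four atoms is where I begin: N8, N2, C1 and C5, all found in the reactant `C[N:8]([NH:2]N)[CH2:1][CH:5]=O`. I read off what is bonded. N8 carries the methyl group, N2 and C1. N2 carries one further nitrogen. C1 is bonded to C5, and C5 carries the oxygen. Among my four atoms that makes three bonds: C1-N8, N8-N2 and C1-C5. N2 and C5 have no bond between them.

This reactant forks. Channel 1 is drawn as `C[N:8]([NH:2]N)[CH2:1][CH:5]=O>>C[N:8]=[CH2:1].N[NH:2][CH:5]=O`. N2-C5 forms. C1-C5 breaks. N8-N2 breaks. C1-N8 rises to a double bond. Two molecules stand on the product side, `[CH2:1]=[N:8]C` and `N[NH:2][CH:5]=O`. The ring at this saddle point runs N8, N2, C5, C1.

Channel 2 is drawn as `C[N:8]([NH:2]N)[CH2:1][CH:5]=O>>C[N:8]([CH:5]=O)[CH2:1][NH:2]N`. C1-N2 forms. N8-C5 forms. C1-C5 breaks. N8-N2 breaks. One molecule stands on the product side, `C[N:8]([CH:5]=O)[CH2:1][NH:2]N`. In it C5 is bonded to N8, and C1 is bonded to N2. The ring at this saddle point runs C1, N2, N8, C5.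

So I have the same four atoms in two rings. Both channels break C1-C5 and N8-N2. They part over what forms. C5 keeps its oxygen in both, and the methyl group stays on N8 in both.

I need my terms fixed now. By bond order is meant the Wiberg bond order in the IAO basis, by charge the IAO charge, at B3LYP-D3(BJ)/def2-SVP on the data set's geometries.

What is open? How far has each changing bond come at each saddle point? How high is each barrier? What do the product sides give? Where do the two saddle points differ in charge?

I take channel 1 and look at its ring. There, N2-C5 stands at 63% of its change in bond order at the transition state of channel 1, C1-C5 stands at 33% of its change in bond order, and N8-N2 stands at 50% of its change in bond order.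

Now channel 2. On its forming bonds: C1-N2 stands at 12% of its change in bond order at the transition state of channel 2, and N8-C5 stands at 71% of its change in bond order. On its breaking bonds: C1-C5 stands at 71% of its change in bond order, and N8-N2 stands at 25% of its change in bond order.

I turn to the height of these two saddle points. Energies are given in electronic energy at B3LYP-D3/TZVP in the gas phase, unless something else is named, and a barrier is counted from the reactant as the data set optimised it on its own. The energies are the RGD1 data set's own, at B3LYP-D3/TZVP; the set assigned each saddle point to its reaction with a trained classifier and reports no path followed from any of them at a DFT level; bond orders and charges are ours, at B3LYP-D3(BJ)/def2-SVP on the data set's geometries. The barrier in electronic energy at B3LYP-D3/TZVP in the gas phase (above the reactant as the data set optimised it on its own) on channel 1, 48.9 kcal/mol, and that on channel 2, 49.1 kcal/mol, are about the same.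

Where does that leave the two channels?

No winner is named among these channels: the data set holds further channels from this reactant that are not told here. The barrier in electronic energy at B3LYP-D3/TZVP in the gas phase (above the reactant as the data set optimised it on its own) of channel 2 and that of channel 1 lie 0.2 kcal/mol apart, which counts as about the same.

Now the product sides, one pair of molecules and one single molecule. The reaction energy in electronic energy at B3LYP-D3/TZVP in the gas phase (between the molecules of the two sides, each as the data set optimised it on its own) on channel 1, -21.3 kcal/mol, is higher than that on channel 2, -38.9 kcal/mol.

Next I ask where each saddle point stands between its reactant and its product. The transition state is central in both channels.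

Inside each ring, the bonds can be set against each other. In channel 1, I hold C1-C5 up against the other two: N2-C5 is further along than C1-C5 at the transition state of channel 1, and N8-N2 is further along than C1-C5 at the transition state of channel 1.

In channel 2, I hold N8-C5 up against the bonds at N2. At the transition state of channel 2, N8-C5 is further along than C1-N2, and at the transition state of channel 2, N8-N2 is less advanced than N8-C5. Now the two bonds at C5. C1-C5 and N8-C5 are about equally far along at the transition state of channel 2. I set C1-C5 beside the remaining two: at the transition state of channel 2, C1-N2 is less advanced than C1-C5, and C1-C5 is further along than N8-N2 at the transition state of channel 2.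

One question remains, the charges on the ring atoms. I look at the two nitrogens of the bond that breaks in both channels. The charge on N8 at the transition state of channel 1, -0.14 e, is more negative than that at the transition state of channel 2, 0.08 e. The charge on N2 at the transition state of channel 2, -0.28 e, is more negative than that at the transition state of channel 1, -0.17 e.

I finish with the two carbons of the other bond that breaks in both channels. The saddle points carry a charge of -0.23 e on C1 at the transition state of channel 1 and a charge of -0.52 e on C1 at the transition state of channel 2. They also carry a charge of 0.26 e on C5 at the transition state of channel 1 and a charge of 0.28 e on C5 at the transition state of channel 2.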